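I take the reaction as drawn: `O=C([C@@H](CC)O)O[CH2:7]C/C=C\CCCC.c12c(cccc1)C([N:6](C2=O)[O:2])=O>>O[C@@H](C(O[CH:7]C/C=C\CCCC)=O)CC.c12c(cccc1)C(=O)[N:6]([OH:2])C2=O`. The forecaster pictured the electrophilic oxygen radical of the phthalimide oxyl taking H7 from C7. This is a hydrogen atom transfer to the phthalimide N-oxyl radical. The forecaster had the structures, the changing bonds, the method and what was asked, and no number.

I read the drawing next. C7 bears the ester oxygen and H7. O2 sits on N6. C7-H7 breaks and H7-O2 forms. I move on to the radical that C7 becomes.

What help does it get? The forecaster reasoned that C7 is homoallylic and that the double bond would offer no delocalisation. It reasoned that the adjacent oxygen should give some stabilisation. The forecaster argued that the ester carbonyl would tie up part of that lone pair. It judged C7 a poor polar match for an electrophilic abstractor. The forecaster reasoned that the transition state would carry partial positive charge on C7.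

What about the balance of bonds? The forecaster reasoned that the new oxygen-hydrogen bond would be weaker than the carbon-hydrogen bond lost, so the step should run uphill. It inferred a somewhat late transition state, with H7 a little closer to O2 than to C7. C7-H7 should be stretched well beyond its normal length, and H7-O2 should remain longer than the finished hydroxyl bond.

What about the height? The forecaster reasoned that an uphill abstraction would fall to a rather sluggish oxyl radical. It assumed that lost zero-point energy and tightened soft modes would roughly cancel in the free energy.

Now I ask how high the step stands. The neural network potential OrbMol v2 yielded the energies and geometries. The potential was trained to match ωB97M-V with def2-TZVPD. Electronic energies were corrected by a small network trained on similar steps at the potential's target DFT level. Gas-phase free energy (low modes treated after Grimme, 1 atm and 298 K) is meant, counted from the complex of the two partners. I write down a 14.9 kcal/mol reaction energy from the first minimum to the last, the products staying together as one complex. For the climb itself, the calculation arrives at a barrier of 23.1 kcal/mol. The blind guess of 17.0 kcal/mol for the barrier lies 6.1 kcal/mol under the calculated value. Just one starting conformer and arrangement of the partners was followed.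

I turn to the geometry. The nitrogen-oxygen bond of the radical comes along in the pictures, and I set down an N6-O2 distance of 1.25 Å at the path's start, an N6-O2 distance of 1.33 Å at the saddle point and an N6-O2 distance of 1.36 Å at the end of the path.

The bond that breaks is my next stop. I read a C7-H7 distance of 1.09 Å in the path's first minimum and a C7-H7 distance of 1.35 Å at the saddle point. The forecast of 1.33 Å for C7-H7 is 0.02 Å shorter than the calculated value.

I finish with the bond that forms. The optimised structures give H7-O2 at 0.97 Å at the end of the path and an H7-O2 distance of 1.19 Å at the saddle. The guess of 1.21 Å for H7-O2 is 0.02 Å longer than the calculated value. The correction enters the electronic energy only, and the thermal terms are the potential's own.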